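`O=[S@@:8]1[O:2][CH2:6][CH:1]=[CH:7][C@@H:9]1c1ccco1`

Notes to self, read from the drawing: in the reactant a furan ring sits on C9, bonded through a ring carbon next to the furan oxygen, and S8 carries a doubly bonded oxygen outside the ring: `O=[S@@:8]1[O:2][CH2:6][CH:1]=[CH:7][C@@H:9]1c1ccco1>>O=[S:8]=[O:2].c1coc(/[CH:9]=[CH:7]/[CH:1]=[CH2:6])c1`. The step drawn here, read from left to right, is a retro-hetero-Diels-Alder loss of sulfur dioxide from a sultine to a diene.

On the left stands one molecule, the sultine `O=[S@@:8]1[O:2][CH2:6][CH:1]=[CH:7][C@@H:9]1c1ccco1`, a six-membered ring running S8, O2, C6, C1, C7, C9 and back to S8. C6 is a methylene carbon bonded to O2. C1 and C7 share the ring's one carbon-carbon double bond. C9 holds one hydrogen, and C9 and S8 are both drawn as stereocentres. On the right stand two molecules: sulfur dioxide `O=[S:8]=[O:2]` and the diene `c1coc(/[CH:9]=[CH:7]/[CH:1]=[CH2:6])c1`, an open chain of the four carbons C6, C1, C7, C9 with the furan ring at its C9 end. The two bonds that break are C9-S8 and C6-O2. C9-C7 rises to a double bond, drawn trans in the diene. C1-C6 rises to a double bond, with C6 as the methylene end of the chain. C7-C1 drops to a single bond. O2-S8 rises to a double bond.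

Both levels are run on one set of geometries, from B3LYP-D3(BJ)/def2-SVP; each reaction energy is taken between the separate, relaxed molecules of the two sides; the comparison is of electronic energies in the gas phase. The reaction energy of this step is 8.1 kcal/mol at B3LYP-D3(BJ)/def2-SVP, -2.9 kcal/mol at B3LYP-D3(BJ)/def2-TZVP, a shift of -11.0 kcal/mol; the two levels give the reaction energy opposite signs. Among the 326 steps counted for this class, the median shift is -10.8 kcal/mol and eight of ten fall between -11.6 kcal/mol and -10.1 kcal/mol; among those counted, this step lies inside that span. With a further step of this class in hand, take 10.8 kcal/mol off its reaction energy at B3LYP-D3(BJ)/def2-SVP to estimate the one at B3LYP-D3(BJ)/def2-TZVP; the margin is 0.8 kcal/mol, that span's farthest reach from its median; the margin tells how well the one level can stand in for the other in this class, not how accurate either is. On this step: 8.1 kcal/mol less 10.8 kcal/mol gives -2.7 kcal/mol, where B3LYP-D3(BJ)/def2-TZVP gives -2.9 kcal/mol; 0.2 kcal/mol apart, inside the margin. On the same geometries ωB97M-V/def2-TZVP gives this step a reaction energy of +3.5 kcal/mol. Whether the step is uphill or downhill therefore depends on the level.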